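Notes to self on the alkyl shift in `NC(=O)NCCO`. What the forecaster could see: the two drawn structures, the list of bonds that change, the method and the medium. What it could not see: any energy, any length, any bond order from the calculation.

The drawn reaction is `N[C:6](=[O:8])[NH:3][CH2:5]CO>>N[C+:6]([O:8][CH2:5]CO)[NH-:3]`. The methylene carbon C5 sits on the urea nitrogen N3 in the reactant and on the former carbonyl oxygen O8 in the product. N3-C5 breaks and O8-C5 forms. C6 is bonded to both N3 and O8, so the reacting atoms C5, N3, C6 and O8 make a ring of four atoms at the transition state. The product `[NH-:3][C+:6](N)[O:8][CH2:5]CO` is drawn with a positive formal charge on C6 and a negative one on N3. The hydroxyl end of the chain is the same on both sides.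

Now the forecast, kept short. The forecaster pictured a saturated carbon that would have to bridge nitrogen and oxygen across a four-membered array. It reasoned that the migrating carbon could offer only a single bonding lobe, and that the nitrogen and oxygen would be poorly aligned to support it. The forecaster thought that the two amino-type groups on C6 should help the oxygen a bit as a nucleophile. The forecaster judged that the charge-separated product should lie high above the neutral urea without any medium around it. From an energetically costly step through such a ring the forecaster concluded that the barrier should be very high. It reasoned that the transition state should look like the product, and it expected a late one. The forecaster expected both partial bonds to C5 to be long. It thought that the forming bond to oxygen should be somewhat the shorter of the two, since a late saddle point would have that bond already developed.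

On to the computed geometry. The starting point is N3-C5 measuring 1.46 Å at the reactant end of the path, and the bond that replaces it ends as O8-C5 measuring 1.44 Å at the product end of the path. At the saddle point the optimised structure has O8-C5 measuring 2.11 Å at the transition state. The forecast of 1.95 Å for O8-C5 is 0.16 Å shorter than the calculated value. The leaving side shows N3-C5 measuring 2.26 Å. For this second distance, the forecast of 2.10 Å for N3-C5 is 0.16 Å shorter than the calculated value. The saddle point carries a single imaginary frequency of 607i cm-1. In that mode O8-C5 makes up 49% of the stretching of the two forming and breaking bonds in the imaginary mode, and N3-C5 makes up 51% of the stretching of the two forming and breaking bonds in the imaginary mode.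

Convention for what comes next: by bond order is meant the Wiberg bond order in the IAO basis, by charge the IAO charge, at B3LYP-D3(BJ)/def2-SVP. The two bonds to C5 have a bond order of 0.36 for O8-C5 at the transition state and a bond order of 0.34 for N3-C5. The other two sides of the ring show a bond order of 1.27 for C6-O8 and a bond order of 1.51 for C6-N3. For the charges I keep each atom next to its own starting value. N3 goes from a charge of -0.35 e on N3 at the reactant end of the path to a charge of -0.57 e on N3 at the transition state. C5 goes from a charge of -0.15 e on C5 at the reactant end of the path to a charge of -0.04 e on C5 at the transition state.

How far along is each bond? N3-C5 stands at 66% of its change in bond order, while O8-C5 stands at 39% of its change in bond order. On average the two forming and breaking bonds stand at 53% of their change in bond order. As to where the saddle point sits on the path, the blind forecast that the transition state would be late does not hold: this is a central transition state. Also worth noting: the path runs in one stage.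

Last the energies, with the convention stated once: what follows is electronic energy at ωB97M-V/def2-TZVP on geometries from B3LYP-D3(BJ)/def2-SVP in the gas phase wherever nothing else is named, with each barrier counted from the minimum at the reactant end of the path. The two minima are separated by a reaction energy in electronic energy between the minima at the two ends of the path at ωB97M-V/def2-TZVP//B3LYP-D3(BJ)/def2-SVP in the gas phase that comes to 21.3 kcal/mol. The climb to the four-membered saddle point comes out as a barrier of 74.1 kcal/mol in electronic energy above the minimum at the reactant end of the path at ωB97M-V/def2-TZVP//B3LYP-D3(BJ)/def2-SVP in the gas phase. On that height, the blind forecast of 68.0 kcal/mol for the barrier in electronic energy above the minimum at the reactant end of the path at ωB97M-V/def2-TZVP//B3LYP-D3(BJ)/def2-SVP in the gas phase lies 6.1 kcal/mol under the calculated value.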